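Hydrogen is all that sits on the two ends of `[CH:4]#[N+:6][NH-:8]`: one on C4, one on N8. In `C[CH:5]=[O:2]`, C5 carries a methyl group and a hydrogen, and O2 is bound to C5 alone. The step as drawn is `[CH:4]#[N+:6][NH-:8].C[CH:5]=[O:2]>>C[C@@H:5]1[NH:8][N:6]=[CH:4][O:2]1`. The step drawn here, read from left to right, is a 1,3-dipolar cycloaddition of a nitrile imine to a carbonyl group.

The nitrile imine is a chain of three heavy atoms, C4, N6 and N8. C4 is triple-bonded to N6, N6 holds the formal plus charge, and N8 holds the formal minus charge. The aldehyde brings two atoms to the step, C5 and O2, joined by a double bond. Each end of the chain meets one end of that double bond: the carbon end meets the oxygen, and the nitrogen end meets the carbonyl carbon. Two bonds form, C4-O2 and N8-C5. C4-N6 drops to a double bond, and O2-C5 drops to a single bond. Every atom of both molecules stays in the product, each hydrogen remains on the atom that carried it, and the methyl group on C5 is a bystander to all these bond changes.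

What is new in `C[C@@H:5]1[NH:8][N:6]=[CH:4][O:2]1` is a neutral five-membered ring made of C5, N8, N6, C4 and O2, with both formal charges gone. C5 now has four neighbours, the methyl group, its hydrogen, O2 and N8, and it is drawn with one defined configuration. C4 now bears O2 beside its hydrogen, and N8 bears C5 beside its own hydrogen.

Both barriers are electronic energies in the gas phase, counted from the separated molecules, on geometries from B3LYP-D3(BJ)/def2-SVP. This step's barrier reads 5.9 kcal/mol at B3LYP-D3(BJ)/def2-SVP and 7.4 kcal/mol at ωB97M-V/def2-TZVP, a move by +1.5 kcal/mol. The 35 steps of its class computed alike show +2.4 kcal/mol in the median for that change, eight of ten between +1.5 kcal/mol and +4.5 kcal/mol: this step lies at the lower edge of that span. The barrier at B3LYP-D3(BJ)/def2-SVP with the class's median added came within 2.1 kcal/mol of the barrier at ωB97M-V/def2-TZVP in eight of ten or more of these steps: allow for as much on a next step of the class. This step's own sum, 8.3 kcal/mol, misses its barrier at ωB97M-V/def2-TZVP by 0.9 kcal/mol: within the allowance; taken as it is, the barrier at B3LYP-D3(BJ)/def2-SVP misses that at ωB97M-V/def2-TZVP by 1.5 kcal/mol; this step is one of the 35 steps counted.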